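The step is drawn as `CC(C)[C:2](=[O:8])[N:1](C)[Si:5](C)(C)C>>CC(C)/[C:2]([O:8][Si:5](C)(C)C)=[N:1]\C`, and on its left side N1 carries three groups: a methyl group, the carbonyl carbon C2 and the silicon atom Si5. The step drawn here, read from left to right, is a 1,3-shift of a silyl group from nitrogen to oxygen. The reactant is an amide of isobutyric acid: C2 bears an isopropyl group, is double-bonded to the terminal oxygen O8 and is single-bonded to N1. Si5 bears three methyl groups, and N1 is its fourth neighbour. The path from Si5 to O8 in the reactant runs through N1 and C2, and O8 has C2 as its one neighbour. The product is a silyl imidate, an isomer of the reactant, and neither species bears a formal charge. In the product O8 links C2 to Si5, and N1 has two neighbours, C2 and its methyl group. The fourth neighbour of Si5 on this side is O8. Si5-O8 is the new bond on the product side, and Si5-N1 is gone. N1-C2 rises to a double bond, and C2-O8 drops to a single bond. Each reaction energy is taken between the reactant and the product, each at its lowest located minimum; the energies are electronic, in the gas phase; the two levels differ in how the energy is computed, not in the structures: the geometries are those of B3LYP-D3(BJ)/def2-SVP. At B3LYP-D3(BJ)/def2-SVP this step's reaction energy is 3.6 kcal/mol; at B3LYP-D3(BJ)/def2-TZVP it is 2.1 kcal/mol, a shift of -1.5 kcal/mol. Over 198 counted steps of this class, shifts run from -2.3 kcal/mol to -1.5 kcal/mol in eight cases of ten, with a median of -1.7 kcal/mol; this step, one of those counted, lies at the upper end of that span. For a further step in this class, the estimate of the reaction energy at B3LYP-D3(BJ)/def2-TZVP is the value at B3LYP-D3(BJ)/def2-SVP less 1.7 kcal/mol, usually to within 0.6 kcal/mol, as far as that span reaches from the median; the margin tells how well the one level can stand in for the other in this class, not how accurate either is. Worked on this step, 3.6 kcal/mol less 1.7 kcal/mol makes 1.9 kcal/mol; at B3LYP-D3(BJ)/def2-TZVP the calculation gives 2.1 kcal/mol, a gap of 0.2 kcal/mol, inside the margin.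

How often such an estimate holds was counted on some computed cases of the class; for further cases it may hold less often.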